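Which number is the barrier of this hydrogen shift, when so many get quoted?

Start with the bonds that have to change in the step as drawn, `C[C:5]#[N+:8][C-:3](c1ccco1)[CH:7]=[C:10](C)[CH3:4]>>C/[CH:5]=[N:8]/[C:3](c1ccco1)=[CH:7]\[C:10](C)=[CH2:4]`: H4-C5 forms and H4-C4 breaks. The step drawn here, read from left to right, is a [1,6] shift of hydrogen from a methyl group, cis to the dipole on the far carbon of the vinyl group, to the nitrile carbon of a C-vinyl nitrile ylide, giving a 2-azatriene.

The rest of the drawing reads like this. C4 is a methyl carbon on C10, and C5 is the nitrile carbon, which carries a methyl group of its own and is bonded to N8. C3 stands between N8 and C7 and bears the furan ring. Moving H4 away from C4 rewrites the chain: C4-C10 rises to a double bond, C10-C7 drops to a single bond, C7-C3 rises to a double bond, and C5-N8 drops from a triple to a double bond.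

So two questions stand open. How high is the saddle point above the reactant? And how many numbers can that one saddle point carry, once the kind of energy, the level and the medium are allowed to change?

One convention has to come before any energy: unless the sentence names something else, read every energy as electronic energy at ωB97M-V/def2-TZVP on geometries from B3LYP-D3(BJ)/def2-SVP in the gas phase and every barrier as measured from the reactant at its lowest located minimum. On that footing the shift of H4 faces a 14.2 kcal/mol barrier at ωB97M-V/def2-TZVP//B3LYP-D3(BJ)/def2-SVP in the gas phase, in electronic energy, above the reactant at its lowest located minimum.

Now walk through the kinds of energy, starting from that bare electronic energy. With zero-point energy included, the saddle point carries an 11.7 kcal/mol barrier at ωB97M-V/def2-TZVP//B3LYP-D3(BJ)/def2-SVP in the gas phase, in electronic energy with zero-point energy, above the reactant at its lowest located minimum. Enthalpy gives the step a 10.9 kcal/mol barrier at ωB97M-V/def2-TZVP//B3LYP-D3(BJ)/def2-SVP in the gas phase, in enthalpy, above the reactant at its lowest located minimum. Free energy in its harmonic form gives a 13.1 kcal/mol barrier at ωB97M-V/def2-TZVP//B3LYP-D3(BJ)/def2-SVP in the gas phase, in free energy (harmonic, 1 atm), above the reactant at its lowest located minimum. The treatment of low modes after Grimme places the entropy of each vibration between that of a harmonic oscillator and that of a free rotor, closer to the rotor the softer the vibration, and it keeps zero-point energy and enthalpy harmonic. With those low modes the step has a 12.5 kcal/mol barrier at ωB97M-V/def2-TZVP//B3LYP-D3(BJ)/def2-SVP in the gas phase, in free energy (low modes after Grimme, 1 atm), above the reactant at its lowest located minimum. The standard state is the final switch: the harmonic treatment has a 13.1 kcal/mol barrier at ωB97M-V/def2-TZVP//B3LYP-D3(BJ)/def2-SVP in the gas phase, in free energy (harmonic, 1 M), above the reactant at its lowest located minimum, and the low-mode treatment has a 12.5 kcal/mol barrier at ωB97M-V/def2-TZVP//B3LYP-D3(BJ)/def2-SVP in the gas phase, in free energy (low modes after Grimme, 1 M), above the reactant at its lowest located minimum.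

Next, keep every geometry as it is and change the method alone. On the geometries optimised at B3LYP-D3(BJ)/def2-SVP, the saddle point's and those of the minima on both sides, the barrier in electronic energy above the reactant at its lowest located minimum in the gas phase comes to 11.2 kcal/mol at B3LYP-D3(BJ)/def2-SVP, 12.0 kcal/mol at B3LYP/6-31G(d), 14.4 kcal/mol at M06-2X/6-311+G(d,p), 13.6 kcal/mol at ωB97X-D/def2-TZVP and 14.2 kcal/mol at ωB97M-V/def2-TZVP. Each method can also be set beside the one that made the geometries. Beside the geometry's own method, from B3LYP-D3(BJ)/def2-SVP to B3LYP/6-31G(d)//B3LYP-D3(BJ)/def2-SVP the barrier, counted from the reactant at its lowest located minimum, moves by 0.8 kcal/mol: the two values count as about the same; both barriers are in electronic energy in the gas phase. For a second method, from B3LYP-D3(BJ)/def2-SVP to M06-2X/6-311+G(d,p)//B3LYP-D3(BJ)/def2-SVP the barrier, counted from the reactant at its lowest located minimum, rises by 3.2 kcal/mol; both barriers are in electronic energy in the gas phase. For a third, from B3LYP-D3(BJ)/def2-SVP to ωB97X-D/def2-TZVP//B3LYP-D3(BJ)/def2-SVP the barrier, counted from the reactant at its lowest located minimum, rises by 2.4 kcal/mol; both barriers are in electronic energy in the gas phase.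

Two solvents, each in two continuum models, come at the end of the list. For the first solvent, going from the gas phase to a conductor-like polarizable continuum model of acetonitrile at B3LYP-D3(BJ)/def2-SVP, in electronic energy, moves the barrier, counted from the reactant at its lowest located minimum, by 0.8 kcal/mol: the two values count as about the same, and going from the gas phase to the SMD (solvation model based on density) continuum model of acetonitrile at B3LYP-D3(BJ)/def2-SVP, in electronic energy, raises the barrier, counted from the reactant at its lowest located minimum, by 1.4 kcal/mol. For the second, going from the gas phase to a conductor-like polarizable continuum model of toluene at B3LYP-D3(BJ)/def2-SVP, in electronic energy, moves the barrier, counted from the reactant at its lowest located minimum, by 0.4 kcal/mol: the two values count as about the same, and going from the gas phase to the SMD (solvation model based on density) continuum model of toluene at B3LYP-D3(BJ)/def2-SVP, in electronic energy, raises the barrier, counted from the reactant at its lowest located minimum, by 1.1 kcal/mol.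

The step ends with a reaction energy of -17.8 kcal/mol at B3LYP-D3(BJ)/def2-SVP in the gas phase, in electronic energy, between the minima at the two ends of the path. The step also shows a reaction energy of -24.0 kcal/mol at ωB97M-V/def2-TZVP//B3LYP-D3(BJ)/def2-SVP in the gas phase, in electronic energy, between the minima at the two ends of the path.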